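`N#C[C:4]1(C#N)[CH2:8][N:9]1c1ccc(-c2ccco2)cc1`

Start with the bonds that have to be made and broken, and watch C4, C8 and N9 in this step: `N#C[C:4]1(C#N)[CH2:8][N:9]1c1ccc(-c2ccco2)cc1>>N#C[C-:4](C#N)[N+:9](c1ccc(-c2ccco2)cc1)=[CH2:8]`. What has to go? C4-C8 breaks, and no new bond forms. What else changes in the drawing? N9-C8 rises to a double bond. On the left, C4, C8 and N9 make a three-membered ring; C4 carries two cyano groups, C8 is a methylene carbon, and N9 carries a phenyl ring with a furan ring at its para position. On the right that ring is open, C4 has a negative formal charge and N9 a positive one. The step drawn here, read from left to right, is a ring opening of an aziridine to an azomethine ylide.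

Where do the structures come from? The saddle point and the minima on both sides were optimised at B3LYP-D3(BJ)/def2-SVP, and each other level you meet below is a single point on those geometries. What is open for you now? How high is the barrier, and how far does that number differ from level to level? What does the reaction energy come to at each level? Barriers are counted from the reactant at its lowest located minimum; unless something else is named they are given in electronic energy, in the gas phase, at B3LYP-D3(BJ)/def2-SVP.

Take the shifts one level at a time, beginning with the level that shares the basis set of the geometry's own level. Going from B3LYP-D3(BJ)/def2-SVP to PBE0-D3(BJ)/def2-SVP//B3LYP-D3(BJ)/def2-SVP, in electronic energy in the gas phase, raises the barrier, counted from the reactant at its lowest located minimum, by 3.5 kcal/mol. What if you change the functional and the basis set at once? Going from B3LYP-D3(BJ)/def2-SVP to M06-2X/6-311+G(d,p)//B3LYP-D3(BJ)/def2-SVP, in electronic energy in the gas phase, raises the barrier, counted from the reactant at its lowest located minimum, by 8.0 kcal/mol. And the last of the three? Going from B3LYP-D3(BJ)/def2-SVP to ωB97M-V/def2-TZVP//B3LYP-D3(BJ)/def2-SVP, in electronic energy in the gas phase, raises the barrier, counted from the reactant at its lowest located minimum, by 8.2 kcal/mol.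

Now for the barriers themselves, in the same order, with the geometry's own level at the head. In the calculation, the opening of the ring at C4-C8 has a barrier of 24.1 kcal/mol in electronic energy above the reactant at its lowest located minimum at B3LYP-D3(BJ)/def2-SVP in the gas phase. Next comes a barrier of 27.7 kcal/mol in electronic energy above the reactant at its lowest located minimum at PBE0-D3(BJ)/def2-SVP//B3LYP-D3(BJ)/def2-SVP in the gas phase. Then you read a barrier of 32.1 kcal/mol in electronic energy above the reactant at its lowest located minimum at M06-2X/6-311+G(d,p)//B3LYP-D3(BJ)/def2-SVP in the gas phase. The last single point gives a barrier of 32.3 kcal/mol in electronic energy above the reactant at its lowest located minimum at ωB97M-V/def2-TZVP//B3LYP-D3(BJ)/def2-SVP in the gas phase.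

What about the other end of the path? Take the levels in that order once more. The calculation gives a reaction energy in electronic energy between the separate, relaxed molecules of the two sides at B3LYP-D3(BJ)/def2-SVP in the gas phase that comes to -1.9 kcal/mol. Next comes a reaction energy in electronic energy between the separate, relaxed molecules of the two sides at PBE0-D3(BJ)/def2-SVP//B3LYP-D3(BJ)/def2-SVP in the gas phase that comes to 3.1 kcal/mol. You then have a reaction energy in electronic energy between the separate, relaxed molecules of the two sides at M06-2X/6-311+G(d,p)//B3LYP-D3(BJ)/def2-SVP in the gas phase that comes to 6.1 kcal/mol. Closing the list is a reaction energy in electronic energy between the separate, relaxed molecules of the two sides at ωB97M-V/def2-TZVP//B3LYP-D3(BJ)/def2-SVP in the gas phase that comes to 6.4 kcal/mol.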